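`F/[CH:1]=[CH:3]/[CH:9]=[CH2:4].N#C/[CH:5]=[CH:8]/C#N`

At the saddle point the reacting atoms C1, C3, C9, C4, C5 and C8 form a ring of six atoms, and every bond that changes lies in that ring. The step reads `F/[CH:1]=[CH:3]/[CH:9]=[CH2:4].N#C/[CH:5]=[CH:8]/C#N>>N#C[C@@H:5]1[CH2:4][CH:9]=[CH:3][C@@H:1](F)[C@H:8]1C#N`. The diene `F/[CH:1]=[CH:3]/[CH:9]=[CH2:4]` carries a fluorine atom on C1 and ends in a methylene group at C4. The alkene `N#C/[CH:5]=[CH:8]/C#N` carries one cyano group on C5 and one on C8. Two bonds form: C4-C5 is a new bond between the methylene end and one alkene carbon, and C1-C8 is a new bond between the fluorine-bearing carbon and the other alkene carbon. Inside the diene, C4-C9 drops to a single bond and C3-C1 drops to a single bond, while C9-C3 rises to a double bond. In the alkene, C5-C8 drops to a single bond. The product `N#C[C@@H:8]1[C@H:1](F)[CH:3]=[CH:9][CH2:4][C@H:5]1C#N` is a cyclohexene with three stereocentres, at C1, C5 and C8.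

The saddle point and the minima on both sides were optimised at B3LYP-D3(BJ)/def2-SVP in the gas phase; each further level is a single point on those structures. Two questions are open. How high is the barrier at the level of the optimisation? What do the other two levels give for the same saddle point, and what for the reaction energy?

A convention comes before the energies: energies are given in electronic energy at B3LYP-D3(BJ)/def2-SVP in the gas phase, unless something else is named, and a barrier is counted from the separated molecules. As for the barriers, with the saddle point and the minima on both sides kept as optimised at B3LYP-D3(BJ)/def2-SVP, the barrier in electronic energy above the separated molecules in the gas phase comes to 11.1 kcal/mol at B3LYP-D3(BJ)/def2-SVP, 15.6 kcal/mol at M06-2X/def2-TZVP and 16.7 kcal/mol at ωB97M-V/def2-TZVP.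

The reaction energies come next, in the same order of levels. The cycloaddition has a reaction energy in electronic energy between the separate, relaxed molecules of the two sides at B3LYP-D3(BJ)/def2-SVP in the gas phase that comes to -43.1 kcal/mol. The second level yields a reaction energy in electronic energy between the separate, relaxed molecules of the two sides at M06-2X/def2-TZVP//B3LYP-D3(BJ)/def2-SVP in the gas phase that comes to -45.1 kcal/mol. The third level yields a reaction energy in electronic energy between the separate, relaxed molecules of the two sides at ωB97M-V/def2-TZVP//B3LYP-D3(BJ)/def2-SVP in the gas phase that comes to -47.4 kcal/mol.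

There remain the shifts of the barrier against the level of the optimisation. For the second level, going from B3LYP-D3(BJ)/def2-SVP to M06-2X/def2-TZVP//B3LYP-D3(BJ)/def2-SVP, in electronic energy in the gas phase, raises the barrier, counted from the separated molecules, by 4.6 kcal/mol. For the third level, going from B3LYP-D3(BJ)/def2-SVP to ωB97M-V/def2-TZVP//B3LYP-D3(BJ)/def2-SVP, in electronic energy in the gas phase, raises the barrier, counted from the separated molecules, by 5.6 kcal/mol.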